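What has to be made and broken in `CO[B:8](OC)[CH2:5][CH:6]=[CH2:1].FC(F)C[CH:7]=[O:2]>>CO[B:8](OC)[O:2][C@@H:7](CC(F)F)[CH2:1][CH:6]=[CH2:5]`: C1-C7 and B8-O2 form, C5-B8 breaks. The step drawn here, read from left to right, is an allylboration of an aldehyde. Now the partners, one at a time. The boron partner is `[CH2:1]=[CH:6][CH2:5][B:8](OC)OC`, dimethyl allylboronate. B8 carries two methoxy groups, and its third substituent is the allyl chain, bound through the methylene carbon C5. Along that chain, C5 has a single bond to C6, C6 bears one hydrogen and has a double bond to C1, and C1 is the terminal methylene end. The other partner is `[O:2]=[CH:7]CC(F)F`, the aldehyde. C7 carries one hydrogen, a double bond to O2, and a methylene group that leads on to a carbon with two fluorines and one hydrogen. The methoxy groups and the fluorine-bearing chain keep all their own bonds.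

Note which end of the allyl chain reacts: C1, the end that is not on boron, bonds to the aldehyde carbon C7, while the aldehyde oxygen O2 bonds to B8. O2-C7 drops to a single bond. C1-C6 drops to a single bond as well, and C6-C5 rises to a double bond. At the saddle point the reacting atoms B8, C5, C6, C1, C7 and O2 form a ring of six atoms, with a boat shape.

The product is `[CH2:5]=[CH:6][CH2:1][C@H:7](CC(F)F)[O:2][B:8](OC)OC`. C7 is now a stereocentre bearing hydrogen, O2, C1 and the fluorinated chain; B8 bears three oxygens and no carbon; C5 is the new terminal methylene end.

The geometries come from B3LYP-D3(BJ)/def2-SVP; the barriers, electronic energies in the gas phase, count from the separated molecules. At B3LYP/def2-SVP this step's barrier is 15.5 kcal/mol, at B3LYP-D3(BJ)/def2-SVP 6.3 kcal/mol: a move by -9.2 kcal/mol. Of its class 70 steps are computed alike: for them that move has a median of -9.2 kcal/mol, and eight of ten lie between -10.1 kcal/mol and -7.9 kcal/mol: this step lies inside that span. The barrier at B3LYP/def2-SVP with the class's median added came within 1.3 kcal/mol of the barrier at B3LYP-D3(BJ)/def2-SVP in eight of ten or more of these steps: allow for as much on a next step of the class. On this step itself 15.5 kcal/mol with the median added gives 6.3 kcal/mol, 0.0 kcal/mol from the 6.3 kcal/mol at B3LYP-D3(BJ)/def2-SVP: within that allowance; taken as it is, the barrier at B3LYP/def2-SVP misses that at B3LYP-D3(BJ)/def2-SVP by 9.2 kcal/mol; this step is itself among the 70 steps counted.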